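Let us put both pairs on the board. On the left stand `[CH2:7]=[CH:9][CH:8]=[CH2:5]` and the aldehyde `[O:4]=[CH:1]C1CC1`, on the right `[CH2:7]=[CH:9]/[CH:8]=[CH:5]/C(F)(F)F` and the same aldehyde. In both pairs a cyclopropyl group sits on C1, the carbonyl carbon. The one change sits on C5, a diene end: a hydrogen in one member, a trifluoromethyl group in the other. C5 is itself a reacting atom. The drawing gives us two bonds that form, C7-C1 and C5-O4. C9-C8 rises to a double bond. C7-C9 drops to a single bond, C8-C5 drops to a single bond, and C1-O4 drops to a single bond. At the transition state the reacting atoms form a ring of six atoms, and the path is exo in both members.

What would one expect from the drawing alone? The forecaster reasoned that the carbonyl partner would draw electrons from the diene. It thought that a trifluoromethyl group would pull density out of the diene and make it a poorer donor. That should raise the barrier. The forecaster expected an added local penalty at C5 from a group on the carbon that must bond to oxygen. It concluded that the hydrogen member would have the lower barrier, and it guessed a gap between the two barriers.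

Unless something else is named, an energy here is an electronic energy at ωB97M-V/def2-TZVP on geometries from B3LYP-D3(BJ)/def2-SVP in the gas phase, and a barrier is counted from the separated molecules. The blind forecast that the hydrogen member would have the lower barrier holds: the barrier in electronic energy above the separated molecules at ωB97M-V/def2-TZVP//B3LYP-D3(BJ)/def2-SVP in the gas phase for the hydrogen member, 30.1 kcal/mol, is lower than that for the trifluoromethyl member, 31.5 kcal/mol. As for the width of the gap, the blind forecast of 3.0 kcal/mol for the gap by which the hydrogen member would lie below the other, both barriers taken in electronic energy above the separated molecules at ωB97M-V/def2-TZVP//B3LYP-D3(BJ)/def2-SVP in the gas phase, came out 1.6 kcal/mol too large, which counts as a hit. Read from the hydrogen member to the trifluoromethyl member, the barrier in electronic energy above the separated molecules at ωB97M-V/def2-TZVP//B3LYP-D3(BJ)/def2-SVP in the gas phase of the trifluoromethyl member lies 1.4 kcal/mol above that of the hydrogen member.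

Now we go to the transition state of each member and take the atom that carries the change. By bond order is meant the Wiberg bond order in the IAO basis, by charge the IAO charge, at B3LYP-D3(BJ)/def2-SVP. At C5, the charge on C5 at the transition state of the trifluoromethyl member, -0.04 e, is more positive than that at the transition state of the hydrogen member, -0.12 e. Turning to the other reacting atoms and the two forming bonds, the two members are about the same in the mean share of their change in bond order that the two forming bonds have made, the charge on C7, the charge on C1, the charge on O4 and the synchronicity, all at the transition state. Along the path, the transition state is central in both members.

Where does the step end? Each member closes a ring of six atoms that holds O4, giving `C1=CC[C@H](C2CC2)OC1` on the left and `FC(F)(F)[C@H]1C=CC[C@H](C2CC2)O1` on the right. For these two products, the reaction energy in electronic energy between the separate, relaxed molecules of the two sides at ωB97M-V/def2-TZVP//B3LYP-D3(BJ)/def2-SVP in the gas phase for the hydrogen member, -24.1 kcal/mol, is higher than that for the trifluoromethyl member, -25.3 kcal/mol. We close on the barriers again, now from the method that gave the geometries: the barrier in electronic energy above the separated molecules at B3LYP-D3(BJ)/def2-SVP in the gas phase for the hydrogen member, 25.4 kcal/mol, is lower than that for the trifluoromethyl member, 26.6 kcal/mol.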